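Start with what the forecaster could see, and what it could not. It saw the drawn structures, the list of bonds that change, and the question that was asked. It saw no energy, no length, no bond order. You are in the same position for a moment, so look at the structures with me.

The whole step is `[C-:6]#[O+:3].[H]/N=[C:9](\C=C)[NH:2]O>>[H]/N=[C:9](\C=C)[C:6](=[O:3])[NH:2]O`. To fix the names, partner A is `[C-:6]#[O+:3]`, which bears O3 and C6, and partner B is `[H]/N=[C:9](\C=C)[NH:2]O`, which bears N2 and C9. What has to happen? The carbon of partner A ends up between two atoms that are joined in partner B. C6-C9 forms, N2-C6 forms, and N2-C9 breaks. N2 bears a hydroxyl group and a hydrogen. C9 bears a vinyl group and the imine nitrogen. The three atoms C6, C9 and N2 make a ring at the transition state, and O3 stands outside that ring.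

How did the forecaster reason from there? The forecaster pictured one motion in which C6 bridges C9 and N2. It reasoned that nothing in the two partners would pull them together with any force. The forecaster thought the vinyl group, the imine nitrogen and the hydroxyl group would help only slightly against the cost of breaking a stable bond from carbon to nitrogen. An insertion with no metal to deliver the carbon was expected to be demanding, and the guessed barrier was set accordingly. On the geometry, the forecaster argued that the attack of nitrogen on C6 should be the natural flow of electrons, so it expected the new bond to nitrogen to be the shorter of the two forming bonds. The forecaster judged that both forming bonds would stand a similar distance beyond their final lengths, so the transition state should look central.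

Now the calculation, beginning with the geometry of the saddle point. It is a true saddle point with a single imaginary frequency of 425i cm-1. Where is the new bond between the two carbons? The optimised structure has C6-C9 measuring 1.57 Å at the transition state, against C6-C9 measuring 1.52 Å at the product end of the path. On this distance, the blind forecast of 2.00 Å for C6-C9 at the transition state is 0.43 Å longer than the calculated value. And the bond from nitrogen to C6? Here you find N2-C6 measuring 1.70 Å, which ends as N2-C6 measuring 1.35 Å at the product end of the path. The blind forecast of 1.80 Å for N2-C6 at the transition state is 0.10 Å longer than the calculated value and counts as a hit. But the guess that the new bond to nitrogen would be the shorter of the two forming bonds does not hold: it is the longer. The bond that breaks starts with N2-C9 measuring 1.38 Å at the reactant end of the path and reaches N2-C9 measuring 1.64 Å at the transition state.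

How far has each bond come? One convention is needed: by bond order is meant the Wiberg bond order in the IAO basis, by charge the IAO charge, at B3LYP-D3(BJ)/def2-SVP. Counted that way, C6-C9 has made 84% of its change in bond order at the transition state, while N2-C6 has made 47% of its change in bond order. The two forming bonds are less evenly advanced than the forecaster expected, with C6-C9 the nearer to its final value in length as well as in bond order. For the breaking bond, N2-C9 has made 41% of its change in bond order. Over the set, the three forming and breaking bonds have made 58% of their change in bond order on average. As to the look of the saddle point, the blind forecast that the transition state would be central holds: the transition state is central.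

What does it cost to get there? Before any energy, the convention: energies are given in electronic energy at M06-2X/def2-TZVP//B3LYP-D3(BJ)/def2-SVP in the gas phase, unless something else is named, and a barrier is counted from the complex of the two partners. You can split the climb from the separated molecules into parts, and the 1.9 kcal/mol of electronic energy to distort partner A, the 37.1 kcal/mol of electronic energy to distort partner B and the electronic interaction energy of 20.7 kcal/mol between them add up to the barrier of 59.7 kcal/mol in electronic energy above the separated molecules at B3LYP-D3(BJ)/def2-SVP in the gas phase. Which partner pays for the deformation? The comparison is plain: the electronic distortion energy of partner B at B3LYP-D3(BJ)/def2-SVP in the gas phase, 37.1 kcal/mol, is larger than that of partner A, 1.9 kcal/mol.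

How high, finally, is the barrier from the complex? With another functional on the same geometries the result is a 71.2 kcal/mol barrier in electronic energy above the complex of the two partners at ωB97M-V/def2-TZVP//B3LYP-D3(BJ)/def2-SVP in the gas phase. Next to it the calculation places a 70.7 kcal/mol barrier in electronic energy above the complex of the two partners at M06-2X/def2-TZVP//B3LYP-D3(BJ)/def2-SVP in the gas phase. For the height of the climb, the blind forecast of 50.0 kcal/mol for the barrier in electronic energy above the complex of the two partners at M06-2X/def2-TZVP//B3LYP-D3(BJ)/def2-SVP in the gas phase lies 20.7 kcal/mol under the calculated value.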